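`C[C:6]1=[CH:1]C[CH:2]=[CH:8]1.FC(F)(F)[CH:7]=[O:9]>>C[C:6]1=[CH:8][C@H:2]2C[C@@H:1]1[O:9][C@H:7]2C(F)(F)F`

`N#C[C:6]1=[CH:1]C[CH:2]=[CH:8]1.FC(F)(F)[CH:7]=[O:9]>>N#C[C:6]1=[CH:8][C@H:2]2C[C@@H:1]1[O:9][C@H:7]2C(F)(F)F`

The two reactions drawn here belong to one class: read from left to right, each is a hetero-Diels-Alder reaction of a diene with a heterodienophile.

The methyl member and the cyano member share their heterodienophile, their reacting atoms and the bonds that change. The heterodienophile is trifluoroacetaldehyde: its carbon C7 carries a trifluoromethyl group and a hydrogen, and C7-O9 is a double bond. The diene is a five-membered carbon ring with C6-C1 and C2-C8 as its double bonds, a single bond between C8 and C6, and a methylene carbon linking C1 and C2. Two bonds form: C2-C7 and C1-O9. No bond breaks. C6-C1 drops to a single bond, C2-C8 drops to a single bond, C7-O9 drops to a single bond, and C8-C6 rises to a double bond. The one group that is changed stands on C6: a methyl group in the methyl member, a cyano group in the cyano member. C6 is an inner carbon of the diene; it takes part in neither new bond and is directly bonded to C1, which gains the new bond to O9. Each product is bicyclic: a six-membered ring of C1, C6, C8, C2, C7 and O9 is bridged across C1 and C2 by the methylene carbon. The varied group sits on C6, at the double bond C8-C6, and the trifluoromethyl group sits on C7.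

The zero of both barriers is the separated molecules; no structure is optimised anew for the other kind of energy: geometries and harmonic frequencies are those of B3LYP-D3(BJ)/def2-SVP; which barrier is the lower is said only for gaps over 1.0 kcal/mol; all barriers here come from one level, B3LYP-D3(BJ)/def2-SVP, in the gas phase; 298.15 K and 1 atm, ideal gas, are the conditions of the free energies; at the saddle point the two molecules move as one: of two molecules' translation and rotation only one molecule's is left, and the free energy counts that loss where the electronic energy does not.

In electronic energy the calculation gives 5.5 kcal/mol for the methyl member and 8.9 kcal/mol for the cyano member; the methyl member's is the lower by 3.4 kcal/mol.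

In free energy one finds a barrier of 21.0 kcal/mol for the methyl member and of 24.7 kcal/mol for the cyano member; the methyl member's is the lower by 3.7 kcal/mol.

The barriers move by +15.5 kcal/mol for the methyl member and by +15.8 kcal/mol for the cyano member between electronic energy and free energy; the gap between the two, counted as the cyano member's barrier less the methyl member's, changes from +3.4 kcal/mol to +3.7 kcal/mol, by 0.3 kcal/mol.

For the 509 pairs counted in this class, which 516 reactions make up, the sizes of the moves have these medians: 15.2 kcal/mol for a barrier, 0.4 kcal/mol for a gap; for eight of ten gaps the move is 0.7 kcal/mol or less; where the gap is called in electronic energy, in 357 pairs, the order holds in free energy in 325, turns in none and is too close to call in 32; this pair is one of those counted.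

For a further pair of this class, the gap in electronic energy carries over to free energy as it is, within 0.7 kcal/mol in eight cases of ten; the barriers themselves move at least twice as far: 15.2 kcal/mol in the median against 0.4 kcal/mol; what is counted is how the change of the kind of energy carries through a pair, not the error of the harmonic treatment.

Worked on this pair: a move of 0.3 kcal/mol, within the 0.7 kcal/mol that eight of ten keep; the methyl member has the lower barrier in electronic energy and in free energy alike: the order holds.

How often such an estimate holds was counted on some computed cases of the class; for further cases it may hold less often.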